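`[H]/N=C1\[C-:1](C)[C@@H:3](O)[N+:8]1=[O:2]`

How far does the barrier of this ring opening move between two kinds of calculation, and what should I allow for on the next step like it?

Start with what is drawn, a methyl group on C1 and a hydroxyl group on C3, in the reaction `[H]/N=C1\[C-:1](C)[C@@H:3](O)[N+:8]1=[O:2]>>[H]/N=C(\[C:1](C)=[CH:3]/O)[N:8]=[O:2]`. The class of this step gathers steps that start from one molecule, drawn from a public data set and recomputed alike, in each of which, as here, a carbon-nitrogen bond breaks and a carbon-carbon single bond becomes a double bond. Of a structure only the changing bonds, and which of them have an atom in common, decide on membership; 10 non-hydrogen atoms is the largest member's size.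

The reactant is a four-membered ring of three carbons and one nitrogen. C1 carries a formal negative charge, and its other ring neighbour is the carbon that bears the imine group, whose nitrogen holds a hydrogen. C3 also bears one hydrogen and is a stereocentre. N8, the ring nitrogen, carries a formal positive charge and is doubly bonded to O2; it links C3 to the imine carbon. In the step, C3-N8 breaks and the ring opens, and C1-C3 rises to a double bond. The product is an open chain with no formal charges: C3 is now the hydroxyl-bearing end of an enol, and N8 with O2 is a nitroso group on the imine carbon.

On geometries from B3LYP-D3(BJ)/def2-SVP throughout: electronic energies in the gas phase, with barriers from the minimum at the reactant end of the path. From B3LYP-D3(BJ)/def2-SVP to ωB97M-V/def2-TZVP this step's barrier goes from 9.6 kcal/mol to 10.7 kcal/mol: by +1.1 kcal/mol. That move has a median of +2.2 kcal/mol in its class (87 steps computed alike) and runs from +0.6 kcal/mol to +4.3 kcal/mol in eight of ten: this step lies inside that span. The barrier at ωB97M-V/def2-TZVP of a next step computed alike is estimated by its barrier at B3LYP-D3(BJ)/def2-SVP with the class's median added, give or take 2.1 kcal/mol: of the steps counted, eight of ten or more bear that out. This step's own barriers, 9.6 kcal/mol at B3LYP-D3(BJ)/def2-SVP and 10.7 kcal/mol at ωB97M-V/def2-TZVP, differ by 1.1 kcal/mol; once the median is added the distance is 1.1 kcal/mol (the sum: 11.8 kcal/mol): within the allowance. This step belongs to the 87 steps counted.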